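`C[C@@H:4]1[CH:1]=[C:9](c2ccc(Br)cc2)[CH2:8][C:7]1=[O:6]`

I start with the groups on the reacting atoms. C4 carries a methyl group and one hydrogen. C9 carries the bromophenyl group. C1 holds one hydrogen and stands between C4 and C9. C8 is a methylene between C9 and C7. C7 is the carbonyl carbon, with O6 on it. The ring has five atoms.

Now I write the step as drawn: `C[C@@H:4]1[CH:1]=[C:9](c2ccc(Br)cc2)[CH2:8][C:7]1=[O:6]>>C/[CH:4]=[CH:1]/[C:9](c1ccc(Br)cc1)=[CH2:8].[C-:7]#[O+:6]`.

I read the changes off the two sides. C4-C7 breaks. C8-C7 breaks. So C7 leaves with O6, and the chain that remains ends at C4 and C8. C4-C1 rises to a double bond. C9-C8 rises to a double bond. C1-C9 drops to a single bond. C7-O6 goes from the drawn double bond to the drawn triple bond. Two bonds break and none forms.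

As drawn, from left to right, this step is a cheletropic loss of carbon monoxide from a cyclic ketone to a diene.

I fix where the geometries come from. The saddle point and the minima on both sides were optimised at B3LYP-D3(BJ)/def2-SVP, and every other level is a single point on those geometries. How high is this saddle point at the geometry's own level? What does each single point give for it? What happens to the reaction energy from level to level?

My convention from here on: the level is B3LYP-D3(BJ)/def2-SVP in the gas phase and the energies are given in electronic energy, unless something else is named; a barrier is counted from the reactant at its lowest located minimum. I begin with the geometry's own level, where the calculation finds a barrier of 52.9 kcal/mol in electronic energy above the reactant at its lowest located minimum at B3LYP-D3(BJ)/def2-SVP in the gas phase.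

Now the single points, one at a time. I take a barrier of 51.5 kcal/mol in electronic energy above the reactant at its lowest located minimum at B3LYP/6-31G(d)//B3LYP-D3(BJ)/def2-SVP in the gas phase. Beside it I put a barrier of 53.6 kcal/mol in electronic energy above the reactant at its lowest located minimum at B3LYP/def2-SVP//B3LYP-D3(BJ)/def2-SVP in the gas phase. Then comes a barrier of 52.6 kcal/mol in electronic energy above the reactant at its lowest located minimum at M06-2X/def2-TZVP//B3LYP-D3(BJ)/def2-SVP in the gas phase. I close the row with a barrier of 55.7 kcal/mol in electronic energy above the reactant at its lowest located minimum at PBE0-D3(BJ)/def2-TZVP//B3LYP-D3(BJ)/def2-SVP in the gas phase.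

Next I turn to the two sides of the step. For the cyclic ketone against the diene and carbon monoxide, the geometry's own level has a 30.2 kcal/mol reaction energy in electronic energy between the separate, relaxed molecules of the two sides at B3LYP-D3(BJ)/def2-SVP in the gas phase. I keep the same order of levels. I note a 25.9 kcal/mol reaction energy in electronic energy between the separate, relaxed molecules of the two sides at B3LYP/6-31G(d)//B3LYP-D3(BJ)/def2-SVP in the gas phase. Beside it stands a 26.7 kcal/mol reaction energy in electronic energy between the separate, relaxed molecules of the two sides at B3LYP/def2-SVP//B3LYP-D3(BJ)/def2-SVP in the gas phase. Then I have a 23.5 kcal/mol reaction energy in electronic energy between the separate, relaxed molecules of the two sides at M06-2X/def2-TZVP//B3LYP-D3(BJ)/def2-SVP in the gas phase. The row closes with a 34.5 kcal/mol reaction energy in electronic energy between the separate, relaxed molecules of the two sides at PBE0-D3(BJ)/def2-TZVP//B3LYP-D3(BJ)/def2-SVP in the gas phase.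

Back to the barrier, now as shifts against the geometry's own level. I take the levels in the same order. Going from B3LYP-D3(BJ)/def2-SVP to B3LYP/6-31G(d)//B3LYP-D3(BJ)/def2-SVP, in electronic energy in the gas phase, lowers the barrier, counted from the reactant at its lowest located minimum, by 1.4 kcal/mol. What does the dispersion term do? At B3LYP-D3(BJ)/def2-SVP, in electronic energy, the D3(BJ) dispersion term moves the barrier, counted from the reactant at its lowest located minimum, by 0.7 kcal/mol, which counts as about the same. On to the next single point. Going from B3LYP-D3(BJ)/def2-SVP to M06-2X/def2-TZVP//B3LYP-D3(BJ)/def2-SVP, in electronic energy in the gas phase, moves the barrier, counted from the reactant at its lowest located minimum, by 0.3 kcal/mol, which counts as about the same. One level remains. Going from B3LYP-D3(BJ)/def2-SVP to PBE0-D3(BJ)/def2-TZVP//B3LYP-D3(BJ)/def2-SVP, in electronic energy in the gas phase, raises the barrier, counted from the reactant at its lowest located minimum, by 2.7 kcal/mol.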